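Begin at the reactant end of the path, and ask what can be known there with no calculation at all. The reaction as drawn is `COc1ccc([C:7]#[N+:6][CH2-:1])cc1.CC(=O)[C:5]#[CH:8]>>COc1ccc([C:7]2=[N:6][CH2:1][CH:8]=[C:5]2C(C)=O)cc1`. The step drawn here, read from left to right, is a 1,3-dipolar cycloaddition of a nitrile ylide to an alkyne.

What does the left side hold? In `[CH2-:1][N+:6]#[C:7]c1ccc(OC)cc1` the atom C7 carries a para-methoxyphenyl group, N6 bears a formal positive charge, and C1, a methylene end, bears a formal negative charge. In `[CH:8]#[C:5]C(C)=O` C5 carries an acetyl group, C8 carries a hydrogen, and the two are joined by a triple bond.

What does the right side demand? Two bonds form: C7-C5 and C1-C8. C5-C8 and N6-C7, drawn triple on the left, are drawn double on the right. The drawn product has a five-membered ring with one nitrogen in it. Walking round that ring gives C7, N6, C1, C8, C5 and back to C7. The drawing thus fixes which end meets which: the acetyl group stands on C5, beside the carbon with the methoxyphenyl group, and C8 keeps its hydrogen and is bonded to C1.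

That much is drawing. The drawing leaves three matters open, and a sceptic takes none of them on trust. How high is the barrier? Where on the path does the transition state lie? And do C1-C8 and C7-C5 change together, or one after the other?

Any number needs its terms stated. Barriers are counted from the complex of the two partners; unless something else is named they are given in electronic energy, in the gas phase, at B3LYP-D3(BJ)/def2-SVP. The bond orders are of Wiberg's kind, in the IAO basis.

Height comes next. The top of the climb comes out as a barrier of 3.5 kcal/mol in electronic energy above the complex of the two partners at B3LYP-D3(BJ)/def2-SVP in the gas phase. Beside it stands a barrier of 5.2 kcal/mol in electronic energy above the complex of the two partners at ωB97M-V/def2-TZVP//B3LYP-D3(BJ)/def2-SVP in the gas phase.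

Height is one matter, place another. Where on the path does the top stand? The transition state lies at 19% of the stretch of the path in which the bonds change. Judged by how far the bond changes have come, the transition state is early.

What is there to look at in the molecule at that spot? The two pairs of atoms that must bond, C7 with C5 and C1 with C8, each with a distance and a bond order. At 19% of the stretch of the path in which the bonds change the electronic energy at B3LYP-D3(BJ)/def2-SVP in the gas phase is 3.5 kcal/mol above the complex of the two partners, with C7-C5 at 2.67 Å (bond order 0.11), C1-C8 at 2.35 Å (0.25).

Now the sequence. Do the two bonds change in separate stages, and which one moves ahead? Along the path the bonds change in one stage. Along the path C1-C8 changes before C7-C5. How far apart on the path do the two changes lie? C1-C8 is half changed at 35% of the stretch of the path in which the bonds change, and C7-C5 is half changed at 66% of that stretch.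

The remaining place to look is the closing part of the stretch, with the same two pairs of atoms in view and the same two quantities to read for each. At 97% of the stretch of the path in which the bonds change the electronic energy at B3LYP-D3(BJ)/def2-SVP in the gas phase is 65.0 kcal/mol below the complex of the two partners, with C7-C5 at 1.66 Å (bond order 0.95), C1-C8 at 1.51 Å (1.01). A caution: the point at 97% of that stretch is not the path's end: its energy stands 19.6 kcal/mol above the minimum at the product end of the path. The calculation gives a -84.6 kcal/mol reaction energy in electronic energy between the minima at the two ends of the path at B3LYP-D3(BJ)/def2-SVP in the gas phase.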